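In the reaction `CCC[C:7]1=[C:8](C(F)(F)F)[CH2:9][N:3]=[N:6][CH2:2]1>>CCC[C:7]([C:8](C(F)(F)F)=[CH2:9])=[CH2:2].[N:3]#[N:6]`, a propyl group sits on C7 and a trifluoromethyl group sits on C8, the two carbons of the ring double bond. Each of these carbons has a methylene neighbour: C7 is bonded to C2, and C8 is bonded to C9. The methylene carbons in turn hold the azo unit, C2 bonded to N6 and C9 bonded to N3, with a double bond joining N3 and N6. Counting round gives a six-membered ring of four carbons and two nitrogens. The ring is unsymmetrical as drawn: one side bears the propyl group and the other the trifluoromethyl group, so C2 and C9 are different carbons, and N3 and N6 are different nitrogens. Neither methylene carbon carries any substituent beyond its two hydrogens.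

The right-hand side shows what must change. It holds dinitrogen and an open-chain diene, so the ring is lost. C9-N3 breaks, and C2-N6 breaks. The nitrogen pair leaves as a free molecule, and N6-N3 rises to a triple bond. The four carbons remain connected as the chain C2, C7, C8, C9, in which C9-C8 rises to a double bond, C7-C2 rises to a double bond, and C8-C7 drops to a single bond. No new bond forms between atoms that were unbonded: two bonds break, and every other change is a change of order at a pair already joined. The propyl group remains on C7 and the trifluoromethyl group on C8, and these two carbons become the inner carbons of the diene, with C2 and C9 as its methylene ends.

How high is the saddle point that connects the ring with these two products? Each number in a solvent rests on single points at the gas-phase geometries, in electronic energy at B3LYP-D3(BJ)/def2-SVP, and is set against the gas phase; the barrier is counted from the minimum at the reactant end of the path; up to 0.5 kcal/mol counts as about the same. The calculation finds for this loss of dinitrogen a barrier of 10.5 kcal/mol in the gas phase. The conductor-like model raises the barrier by 2.2 kcal/mol in acetonitrile and raises it by 1.2 kcal/mol in toluene. SMD raises the barrier by 3.1 kcal/mol in acetonitrile and raises it by 1.7 kcal/mol in toluene. Between the conductor-like model and SMD the barrier differs most for acetonitrile: by 0.9 kcal/mol, SMD's being the higher. By charge is meant the IAO charge. The labelled atoms are the ring carbons C2, C7, C8 and C9 and the ring nitrogens N3 and N6; at them C9-N3 and C2-N6 break, C9-C8 and C7-C2 each rise to a double bond, N6-N3 rises to a triple bond, and C8-C7 drops to a single bond. Signs aside, the labelled atoms bear about as much charge at the transition state as at the reactant end of the path. Of every 100 steps computed alike whose labelled atoms bear about as much charge, signs aside, at the transition state, acetonitrile in the conductor-like model lowers the barrier in 48, leaves it about the same in 35 and raises it in 17: this step is one of the 17 with the higher barrier; in SMD acetonitrile raises this step's barrier.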